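`C[C@@:5]1(CC#N)[CH2:3][O:6][C:2]1=O`

How far along its path does the saddle point of the step below lie, and where does that stand among the steps of its class?

As drawn, C5 carries a methyl group and a cyanomethyl group, and the cyano group stands one methylene carbon away from C5. C3 is a methylene carbon that bears only its two hydrogens and is joined to the ring oxygen O6. C2 is the carbonyl carbon, with its exocyclic oxygen, and it is joined to O6 and to C5. The ring of the reactant has four atoms. The step as drawn is `C[C@@:5]1(CC#N)[CH2:3][O:6][C:2]1=O>>C[C:5](CC#N)=[C:2]=O.[CH2:3]=[O:6]`. The step drawn here, read from left to right, is a [2+2] cycloreversion of a beta-lactone to a ketene and a carbonyl compound.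

The reactant `C[C@@:5]1(CC#N)[CH2:3][O:6][C:2]1=O` gives the ketene `C[C:5](=[C:2]=O)CC#N` and formaldehyde `[CH2:3]=[O:6]`. C5-C3 breaks and O6-C2 breaks, in the same step. C5-C2 rises to a double bond, the carbon-carbon double bond of the ketene. C3-O6 rises to a double bond, the carbonyl group of formaldehyde.

Atom by atom, C5 starts with four carbon neighbours: the methyl carbon, the methylene carbon of the cyanomethyl group, C3 and C2. In the ketene it has three, and C3 is the neighbour that has gone. C2 starts with three neighbours, C5, O6 and the carbonyl oxygen, and in the ketene it keeps C5 and that oxygen, with a double bond to each. C3 keeps O6 and its two hydrogens, and O6 keeps C3 alone. The ring is cut across two opposite bonds, and its atoms leave as two pairs: C5 with C2, and C3 with O6. The methyl group and the cyanomethyl group stay on C5 throughout, so the ketene carbon C5 carries both of them, and the stereocentre of the reactant is gone in the ketene. The cyano group itself is untouched: none of its bonds is among those that change.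

Energies are electronic, at B3LYP-D3(BJ)/def2-SVP in the gas phase, counted from the minimum at the reactant end of the path; how far a bond has come means the share made of its change in Wiberg bond order between the path's two ends. The step has a barrier of 61.0 kcal/mol and a reaction energy of +33.3 kcal/mol. The saddle point in numbers: C5-C3 2.28 Å (bond order 0.31) and O6-C2 1.89 Å (bond order 0.35). On the mean the two breaking bonds have come 68% of their way at the saddle point; the 143 steps of its class computed alike show a median of 62%, eight of ten between 55% and 68%: this step lies at the upper edge of that span, within a point of its end. These steps split at their median reaction energy, +25.4 kcal/mol: the less uphill half has its saddle points at a median of 57%, the other half at 65%: in this class the bonds have come less far at the saddle points of the less uphill steps; this step is of the more uphill half. Its class beside two others computed alike, in the order of their median reaction energies; each gives that median and the median of how far the bonds have come at the saddle points: 45 steps of the kind an addition of a singlet carbene to an alkyne (a cyclopropene forms): -66.8 kcal/mol, 26%; 32 steps of the kind a cycloreversion of a primary ozonide to a carbonyl oxide and a carbonyl compound: -10.1 kcal/mol, 54%; this step's own class, 143 steps: +25.4 kcal/mol, 62%. On a next step of this step's class allow for 7 points to either side of the class's median: eight of ten or more of its steps lie within that; less far the less uphill that next step is.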